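Start with the groups on the reacting atoms in `CC1[C:5](C)=[N:7][C:3](=O)[NH:9]1>>CC1[C:5](C)([N:7]=[C:3]=O)[NH:9]1`: C5 carries a methyl group, C3 carries a carbonyl oxygen, and N9 carries a hydrogen. A class here gathers steps in which the same bonds change; in this step a carbon-nitrogen bond forms, a carbon-nitrogen bond breaks, a carbon-nitrogen single bond becomes a double bond and a carbon-nitrogen double bond becomes a single bond; its fellow members are steps that start from one molecule, from a public data set, recomputed here. For the class it counts which bonds change and which of them share an atom, nothing else in the molecule; no member has more than 10 non-hydrogen atoms. What is the reactant? It is a five-membered ring with two nitrogens, N7 and N9, and with C3 between them. C5 is double-bonded to N7, and N7 and N9 each have a single bond to C3. The fifth ring member is an unlabelled carbon bearing a methyl group and a hydrogen, and it joins C5 to N9. Which bonds have to change? N9 must exchange C3 for C5 as its partner: N9-C3 breaks and N9-C5 forms. C5-N7 drops to a single bond, and C3-N7 rises to a double bond. What do you find at the saddle point? There N9, C5, N7 and C3 form a ring of four atoms. And what is new in the product? You now have a three-membered ring of N9, C5 and the unlabelled carbon. C5 bears an isocyanate group through N7, and C3 bears only N7 and the oxygen. Geometries from B3LYP-D3(BJ)/def2-SVP; on them electronic energies in the gas phase, barriers from the minimum at the reactant end of the path. +0.3 kcal/mol: by so much this step's barrier moves from B3LYP/def2-SVP, 67.9 kcal/mol, to B3LYP-D3(BJ)/def2-SVP, 68.2 kcal/mol. The class's own record, 116 steps computed alike: a median move of -0.7 kcal/mol, eight of ten from -2.3 kcal/mol to 0.0 kcal/mol: this step lies over the upper end of that span. The class moves by -0.7 kcal/mol in the median, by less than its allowance; on a single step the median may help or not; what carries over to a next step computed alike is the barrier at B3LYP/def2-SVP plus the class's median, with an allowance of 1.6 kcal/mol, as an estimate of the barrier at B3LYP-D3(BJ)/def2-SVP: eight of ten or more of the counted steps lay inside. For this step the sum of 67.9 kcal/mol and the median is 67.2 kcal/mol; the barrier at B3LYP-D3(BJ)/def2-SVP is 68.2 kcal/mol, 1.0 kcal/mol away, within the allowance; without the median the distance is 0.3 kcal/mol; for this one step adding the median widens the miss; the allowance is the longer of the span's two sides from the median, so a step beyond the end nearer the median can still lie within the allowance. This step belongs to the 116 steps counted.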